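`C/[C:8](=[N:6]\c1ccccc1Cl)[O:3][c:5]1ccccc1`

Let us look at what sits around the reacting atoms. C8 carries a methyl group, a single bond to O3 and a double bond to N6. O3 carries a phenyl ring through C5, and N6 carries a phenyl ring with a chlorine next to the point of attachment. We write the whole step on the board: `C/[C:8](=[N:6]\c1ccccc1Cl)[O:3][c:5]1ccccc1>>C[C:8]([N:6](c1ccccc1Cl)[c:5]1ccccc1)=[O:3]`. The step drawn here, read from left to right, is a Chapman rearrangement. Reading the two sides, we see that C5-N6 forms, C5-O3 breaks, O3-C8 rises to a double bond, and C8-N6 drops to a single bond.

How hard should that be? The forecaster pictured N6 attacking C5 as an internal nucleophile with O3 as the leaving group. The forecaster reasoned that the angle of attack at C5 would be far from ideal. It argued that nothing on the migrating ring would stabilise the negative charge building up there. The forecaster concluded that the climb would be hard. The forecaster thought the new carbonyl bond would be much stronger than the imine bond lost. It expected the amide to lie clearly below the imidate.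

Now we need a height, and a convention for it. Barriers are counted from the reactant at its lowest located minimum; unless something else is named they are given in electronic energy, in the gas phase, at ωB97M-V/def2-TZVP//B3LYP-D3(BJ)/def2-SVP. The calculation gives a barrier in electronic energy above the reactant at its lowest located minimum at ωB97M-V/def2-TZVP//B3LYP-D3(BJ)/def2-SVP in the gas phase that comes to 44.3 kcal/mol. For the height of this saddle point, the blind forecast of 42.0 kcal/mol for the barrier in electronic energy above the reactant at its lowest located minimum at ωB97M-V/def2-TZVP//B3LYP-D3(BJ)/def2-SVP in the gas phase was 2.3 kcal/mol too low. We can also count from the minimum at the reactant end of the path, and there we have a barrier in electronic energy above the minimum at the reactant end of the path at ωB97M-V/def2-TZVP//B3LYP-D3(BJ)/def2-SVP in the gas phase that comes to 44.3 kcal/mol.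

Next we keep the geometries and change the level. On the geometries optimised at B3LYP-D3(BJ)/def2-SVP, the saddle point's and those of the minima on both sides, the barrier in electronic energy above the reactant at its lowest located minimum in the gas phase comes to 42.8 kcal/mol at B3LYP-D3(BJ)/def2-SVP, 42.1 kcal/mol at B3LYP-D3(BJ)/def2-TZVP, 46.8 kcal/mol at M06-2X/6-311+G(d,p), 42.7 kcal/mol at PBE0-D3(BJ)/def2-SVP and 44.3 kcal/mol at ωB97M-V/def2-TZVP. We take the shifts one at a time. First, in electronic energy in the gas phase, the change from B3LYP-D3(BJ)/def2-SVP to B3LYP-D3(BJ)/def2-TZVP//B3LYP-D3(BJ)/def2-SVP moves the barrier, counted from the reactant at its lowest located minimum, by 0.7 kcal/mol, which counts as about the same. Then, in electronic energy in the gas phase, the change from B3LYP-D3(BJ)/def2-SVP to PBE0-D3(BJ)/def2-SVP//B3LYP-D3(BJ)/def2-SVP moves the barrier, counted from the reactant at its lowest located minimum, by 0.1 kcal/mol, which counts as about the same. The third comparison is this one: in electronic energy in the gas phase, the change from B3LYP-D3(BJ)/def2-SVP to M06-2X/6-311+G(d,p)//B3LYP-D3(BJ)/def2-SVP raises the barrier, counted from the reactant at its lowest located minimum, by 4.0 kcal/mol.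

The medium comes last, with two continuum models for each of two solvents. We begin with going from the gas phase to a conductor-like polarizable continuum model of acetonitrile at B3LYP-D3(BJ)/def2-SVP, in electronic energy, lowers the barrier, counted from the reactant at its lowest located minimum, by 1.2 kcal/mol. Its partner reads alongside: going from the gas phase to the SMD (solvation model based on density) continuum model of acetonitrile at B3LYP-D3(BJ)/def2-SVP, in electronic energy, lowers the barrier, counted from the reactant at its lowest located minimum, by 1.6 kcal/mol. Turning to the other solvent, going from the gas phase to a conductor-like polarizable continuum model of toluene at B3LYP-D3(BJ)/def2-SVP, in electronic energy, moves the barrier, counted from the reactant at its lowest located minimum, by 0.7 kcal/mol, which counts as about the same. And with its second model, going from the gas phase to the SMD (solvation model based on density) continuum model of toluene at B3LYP-D3(BJ)/def2-SVP, in electronic energy, lowers the barrier, counted from the reactant at its lowest located minimum, by 1.2 kcal/mol.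

Where does the step lead? The path ends with a -13.7 kcal/mol reaction energy in electronic energy between the minima at the two ends of the path at ωB97M-V/def2-TZVP//B3LYP-D3(BJ)/def2-SVP in the gas phase. The same two minima have a -14.6 kcal/mol reaction energy in electronic energy between the minima at the two ends of the path at B3LYP-D3(BJ)/def2-SVP in the gas phase. The separated molecules have a -13.6 kcal/mol reaction energy in electronic energy between the separate, relaxed molecules of the two sides at ωB97M-V/def2-TZVP//B3LYP-D3(BJ)/def2-SVP in the gas phase. The blind forecast of -18.0 kcal/mol for the reaction energy in electronic energy between the separate, relaxed molecules of the two sides at ωB97M-V/def2-TZVP//B3LYP-D3(BJ)/def2-SVP in the gas phase was 4.4 kcal/mol too low.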